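`COC(OC)[C:9](=[O:4])[N:2](C)[SiH:3](C)C`

Start with the amide carbon C9. It carries the dimethoxymethyl group and a double bond to O4, and its third neighbour is N2. N2 bears a methyl group and the dimethylsilyl group, whose silicon Si3 holds one hydrogen and two methyl groups.

The reaction as drawn: `COC(OC)[C:9](=[O:4])[N:2](C)[SiH:3](C)C>>COC(OC)/[C:9]([O:4][SiH:3](C)C)=[N:2]\C`.

The step drawn here, read from left to right, is a 1,3-shift of a silyl group from nitrogen to oxygen.

On the drawing, Si3-O4 forms and Si3-N2 breaks, while N2-C9 rises to a double bond and C9-O4 drops to a single bond.

The forecaster pictured a concerted shift through a four-membered cycle with Si3 bound to N2 and O4 at once. It reasoned that silicon would accept five neighbours readily. The forecaster expected the tight cycle and the twist of the silyl group out of the amide plane to cost energy. The forecaster reasoned that the silicon-oxygen bond formed should be stronger than the silicon-nitrogen bond broken. It thought the conjugation of the product would partly repay what the amide gave up. It expected the product to lie below the reactant.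

For a chemist reading the figures that come next, barriers are counted from the reactant at its lowest located minimum; unless something else is named they are given in electronic energy, in the gas phase, at ωB97M-V/def2-TZVP//B3LYP-D3(BJ)/def2-SVP.

The saddle point between the two structures stands at a 15.4 kcal/mol barrier in electronic energy above the reactant at its lowest located minimum at ωB97M-V/def2-TZVP//B3LYP-D3(BJ)/def2-SVP in the gas phase.

The blind forecast of 22.0 kcal/mol for the barrier in electronic energy above the reactant at its lowest located minimum at ωB97M-V/def2-TZVP//B3LYP-D3(BJ)/def2-SVP in the gas phase came out 6.6 kcal/mol too high.

The first correction on the way to a working number brings a 14.9 kcal/mol barrier in electronic energy with zero-point energy above the reactant at its lowest located minimum at ωB97M-V/def2-TZVP//B3LYP-D3(BJ)/def2-SVP in the gas phase. The thermal terms then give a 14.5 kcal/mol barrier in enthalpy above the reactant at its lowest located minimum at ωB97M-V/def2-TZVP//B3LYP-D3(BJ)/def2-SVP in the gas phase.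

The free energy of activation is the enthalpy of activation less the temperature times the entropy of activation.

On that footing the calculation has a 15.4 kcal/mol barrier in free energy (harmonic, 1 atm) above the reactant at its lowest located minimum at ωB97M-V/def2-TZVP//B3LYP-D3(BJ)/def2-SVP in the gas phase. Switching the treatment of the soft vibrations brings a 15.3 kcal/mol barrier in free energy (low modes after Grimme, 1 atm) above the reactant at its lowest located minimum at ωB97M-V/def2-TZVP//B3LYP-D3(BJ)/def2-SVP in the gas phase. Moving the standard state as well brings a 15.3 kcal/mol barrier in free energy (low modes after Grimme, 1 M) above the reactant at its lowest located minimum at ωB97M-V/def2-TZVP//B3LYP-D3(BJ)/def2-SVP in the gas phase.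

The zero of the count can be moved too, and the same saddle point then stands at an 11.7 kcal/mol barrier in electronic energy above the minimum at the reactant end of the path at ωB97M-V/def2-TZVP//B3LYP-D3(BJ)/def2-SVP in the gas phase.

Now to where the step leads. The calculation reports a reaction energy of 3.9 kcal/mol in electronic energy between the separate, relaxed molecules of the two sides at ωB97M-V/def2-TZVP//B3LYP-D3(BJ)/def2-SVP in the gas phase.

The blind forecast of -3.0 kcal/mol for the reaction energy in electronic energy between the separate, relaxed molecules of the two sides at ωB97M-V/def2-TZVP//B3LYP-D3(BJ)/def2-SVP in the gas phase came out 6.9 kcal/mol too low.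

Next comes a reaction energy of 0.3 kcal/mol in electronic energy between the minima at the two ends of the path at ωB97M-V/def2-TZVP//B3LYP-D3(BJ)/def2-SVP in the gas phase.

The closing figure is a reaction energy of 2.5 kcal/mol in electronic energy between the minima at the two ends of the path at B3LYP-D3(BJ)/def2-SVP in the gas phase.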